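What lay before the forecaster was a pair of drawn structures, the list of bonds that change, and the question; no length, charge or energy of the calculation was visible to it. The drawn reaction is `Cl[C:9]#[N+:6][O-:5].CC(=O)OC[CH:7]=[C:3](C)C>>CC(=O)OC[C@@H:7]1[C:9](Cl)=[N:6][O:5][C:3]1(C)C`. As to names, partner A is `[O-:5][N+:6]#[C:9]Cl`, which bears O5, N6 and C9, and partner B is `CC(=O)OC[CH:7]=[C:3](C)C`, which bears C3 and C7. In partner A the atoms O5, N6 and C9 stand in a row, and C9 carries the chlorine. In partner B the double bond joins C7, which bears a hydrogen and the acetoxymethyl arm, to C3, which bears two methyl groups. The new bonds C9-C7 and O5-C3 form, and the product holds a ring of five atoms in which C9-N6 drops to a double bond and C7-C3 drops to a single bond.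

From this the forecaster reasoned toward two lengths, a barrier and a position on the path. It reasoned that the carbon end of the three-atom unit would seek the alkene carbon with the single hydrogen, and that the oxygen end would reach the carbon with the two methyl groups. The forecaster judged the chlorine-bearing carbon to be the better acceptor and the hydrogen-bearing alkene carbon the easier to approach, so it expected the carbon-carbon contact to be the tighter of the two at the saddle point. The oxygen-carbon contact was expected to be the longer one, since the forecaster thought the dimethyl carbon harder to reach and that interaction weaker. For the barrier, the forecaster argued that additions of this kind should be easy, that the pairing of the two partners should help, that the two methyl groups should add a cost, and that tightening a complex into an ordered saddle should add a further penalty. With both new contacts expected to remain long, the forecaster concluded that the ring would still be open at the saddle point and that the saddle would stand early.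

The calculation can now be taken item by item, beginning with the course of the path, where the path has a single stage. At the saddle point the reacting atoms form a ring of five atoms. The optimised structure has C9-C7 measuring 2.32 Å at the transition state, against C9-C7 measuring 1.51 Å at the product end of the path. On this carbon-carbon distance, the blind forecast of 2.20 Å for C9-C7 at the transition state is 0.12 Å shorter than the calculated value and counts as a hit. The second contact appears as O5-C3 measuring 2.45 Å, and as O5-C3 measuring 1.47 Å at the product end of the path. The blind forecast of 2.40 Å for O5-C3 at the transition state is 0.05 Å shorter than the calculated value and counts as a hit.

Lengths alone say nothing of how the electrons are shared, and for that a convention is needed: charges are IAO charges and bond orders are Wiberg bond orders in the IAO basis, at B3LYP-D3(BJ)/def2-SVP. By that measure C9-C7 stands at 24% of its change in bond order at the transition state, and O5-C3 stands at 18% of its change in bond order. The bonds already present in the two partners are found with a bond order of 2.07 for C9-N6, a bond order of 1.62 for C7-C3 and a bond order of 1.41 for O5-N6. For the pair of new bonds, the two forming bonds have made 21% of their change in bond order on average. Where the saddle point stands along the path: the blind forecast that the transition state would be early holds: the transition state is early.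

The energies come next, and their convention is stated once: energies are given in free energy (low modes after Grimme, 1 atm) at ωB97M-V/def2-TZVP//B3LYP-D3(BJ)/def2-SVP in the gas phase, unless something else is named, and a barrier is counted from the complex of the two partners. The end of the path is reached with a -50.3 kcal/mol reaction energy in free energy (low modes after Grimme, 1 atm) between the minima at the two ends of the path at ωB97M-V/def2-TZVP//B3LYP-D3(BJ)/def2-SVP in the gas phase. A decomposition of the saddle point is available in electronic energy only. It assigns 13.8 kcal/mol of electronic energy to distort partner A into its transition-state shape at B3LYP-D3(BJ)/def2-SVP in the gas phase. The other molecule requires 6.6 kcal/mol of electronic energy to distort partner B into its transition-state shape at B3LYP-D3(BJ)/def2-SVP in the gas phase. Against these stands an electronic interaction energy of -16.1 kcal/mol between the two distorted partners at the transition state at B3LYP-D3(BJ)/def2-SVP in the gas phase. The height of the saddle point depends on the functional used for the energy on the fixed geometries; two of the alternatives are quoted. One finds a barrier of 13.3 kcal/mol in free energy (low modes after Grimme, 1 atm) above the complex of the two partners at B3LYP-D3(BJ)/def2-SVP in the gas phase. Another yields a barrier of 16.8 kcal/mol in free energy (low modes after Grimme, 1 atm) above the complex of the two partners at M06-2X/6-311+G(d,p)//B3LYP-D3(BJ)/def2-SVP in the gas phase. The reference treatment of this discussion arrives at a barrier of 16.4 kcal/mol in free energy (low modes after Grimme, 1 atm) above the complex of the two partners at ωB97M-V/def2-TZVP//B3LYP-D3(BJ)/def2-SVP in the gas phase. For that quantity, the blind forecast of 18.0 kcal/mol for the barrier in free energy (low modes after Grimme, 1 atm) above the complex of the two partners at ωB97M-V/def2-TZVP//B3LYP-D3(BJ)/def2-SVP in the gas phase lies 1.6 kcal/mol over the calculated value and counts as a hit.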